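`CO[C:2]1=[CH:1][C@@H:9]2[C:7](=O)[O:10][C@H:11]1[C:8](C)=[C:4]2C`

C9 carries the carbonyl carbon C7 and C11 carries the ring oxygen O10, and C7 is joined to O10, so a lactone bridge spans the two bridgeheads. The methoxy group sits on C2, which neighbours C11. Methyl groups sit on C8 and C4, with C8 next to C11 and C4 next to C9. Here is the step: `CO[C:2]1=[CH:1][C@@H:9]2[C:7](=O)[O:10][C@H:11]1[C:8](C)=[C:4]2C>>CO[c:2]1[cH:1][cH:9][c:4](C)[c:8](C)[cH:11]1.O=[C:7]=[O:10]`. Two bonds break, C9-C7 and C11-O10, and the right side holds a six-membered carbon ring and carbon dioxide.

As drawn, from left to right, this step is a retro-Diels-Alder loss of carbon dioxide from the bicyclic adduct of a 2-pyrone and an alkyne.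

The forecaster reasoned that the electrons could shift around the cage in one concerted move. It expected the methoxy group on C2 to loosen C9-C7 by pushing electron density toward C1 and C9. The methyl groups on C4 and C8 should enrich that alkene bridge in the same way. The forecaster thought a donor would lower the barrier, with negative charge building on the departing fragment. It judged that the cage would already hold the fragments in the right arrangement, and it expected that arrangement to keep the barrier down. The forecaster expected a clearly downhill step. It reasoned that the ring would gain full aromatic stabilization, and it thought carbon dioxide would be an exceptionally stable partner.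

What follows is electronic energy at ωB97M-V/def2-TZVP on geometries from B3LYP-D3(BJ)/def2-SVP in the gas phase wherever nothing else is named, with each barrier counted from the reactant at its lowest located minimum.

For the saddle point the calculation lands on a 22.3 kcal/mol barrier in electronic energy above the reactant at its lowest located minimum at ωB97M-V/def2-TZVP//B3LYP-D3(BJ)/def2-SVP in the gas phase. On the height of the climb, the blind forecast of 23.0 kcal/mol for the barrier in electronic energy above the reactant at its lowest located minimum at ωB97M-V/def2-TZVP//B3LYP-D3(BJ)/def2-SVP in the gas phase lies 0.7 kcal/mol over the calculated value and counts as a hit.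

That electronic number is the start of the series of energy kinds. With zero-point energy the calculation has a 20.3 kcal/mol barrier in electronic energy with zero-point energy above the reactant at its lowest located minimum at ωB97M-V/def2-TZVP//B3LYP-D3(BJ)/def2-SVP in the gas phase. Next comes a 20.6 kcal/mol barrier in enthalpy above the reactant at its lowest located minimum at ωB97M-V/def2-TZVP//B3LYP-D3(BJ)/def2-SVP in the gas phase. Then comes a 19.9 kcal/mol barrier in free energy (harmonic, 1 atm) above the reactant at its lowest located minimum at ωB97M-V/def2-TZVP//B3LYP-D3(BJ)/def2-SVP in the gas phase.

The low-mode treatment after Grimme gives each vibration an entropy between that of a harmonic oscillator and that of a free rotor, closer to the rotor the softer the vibration, while zero-point energy and enthalpy stay harmonic. Treated that way, the saddle point stands at a 20.0 kcal/mol barrier in free energy (low modes after Grimme, 1 atm) above the reactant at its lowest located minimum at ωB97M-V/def2-TZVP//B3LYP-D3(BJ)/def2-SVP in the gas phase.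

The standard state is the last switch. The harmonic route has a 19.9 kcal/mol barrier in free energy (harmonic, 1 M) above the reactant at its lowest located minimum at ωB97M-V/def2-TZVP//B3LYP-D3(BJ)/def2-SVP in the gas phase. The low-mode route closes the series with a 20.0 kcal/mol barrier in free energy (low modes after Grimme, 1 M) above the reactant at its lowest located minimum at ωB97M-V/def2-TZVP//B3LYP-D3(BJ)/def2-SVP in the gas phase.

Next question: what do other levels make of this saddle point? The barrier in electronic energy above the reactant at its lowest located minimum in the gas phase, always with the saddle point and the minima on both sides as optimised at B3LYP-D3(BJ)/def2-SVP, comes to 17.3 kcal/mol at B3LYP-D3(BJ)/def2-SVP, 22.6 kcal/mol at M06-2X/6-311+G(d,p), 23.9 kcal/mol at M06-2X/6-31G(d) and 22.3 kcal/mol at ωB97M-V/def2-TZVP. Taken one at a time, in electronic energy in the gas phase, the change from B3LYP-D3(BJ)/def2-SVP to M06-2X/6-311+G(d,p)//B3LYP-D3(BJ)/def2-SVP raises the barrier, counted from the reactant at its lowest located minimum, by 5.3 kcal/mol. And in electronic energy in the gas phase, the change from B3LYP-D3(BJ)/def2-SVP to M06-2X/6-31G(d)//B3LYP-D3(BJ)/def2-SVP raises the barrier, counted from the reactant at its lowest located minimum, by 6.6 kcal/mol.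

The path ends with a -43.2 kcal/mol reaction energy in electronic energy between the minima at the two ends of the path at ωB97M-V/def2-TZVP//B3LYP-D3(BJ)/def2-SVP in the gas phase. The geometry level has a -48.6 kcal/mol reaction energy in electronic energy between the minima at the two ends of the path at B3LYP-D3(BJ)/def2-SVP in the gas phase. Separating the products gives a -39.1 kcal/mol reaction energy in electronic energy between the separate, relaxed molecules of the two sides at ωB97M-V/def2-TZVP//B3LYP-D3(BJ)/def2-SVP in the gas phase. The blind forecast of -40.0 kcal/mol for the reaction energy in electronic energy between the separate, relaxed molecules of the two sides at ωB97M-V/def2-TZVP//B3LYP-D3(BJ)/def2-SVP in the gas phase lies 0.9 kcal/mol under the calculated value and counts as a hit.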